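Here is your question: in `C[CH2:4][C:11]1([N+:1](=[O:2])[O-:6])CCCC[CH2:5]1`, which neighbouring hydrogen does the nitro group take along when it leaves, and how do the two ways of doing that compare?

Let us start from the drawing. The molecule holds a six-membered ring of carbon atoms. One ring carbon, C11, carries the nitro group and an ethyl group. The nitrogen of that group is N1, with a formal positive charge, and its oxygens are O2 and O6, the latter with a formal negative charge. Two sorts of neighbour stand next to C11: the methylene carbon of the ethyl group, C4, and the ring methylene carbons, of which we take the one labelled C5. Each of these neighbours carries hydrogens.

That gives the fork. Path 1 takes H4 from C4: `C[CH2:4][C:11]1([N+:1](=[O:2])[O-:6])CCCCC1>>C[CH:4]=[C:11]1CCCCC1.[N:1](=[O:2])[OH:6]`. Here C11-N1 breaks, H4-C4 breaks and H4-O6 forms, all in the same step, and C4-C11 gains double-bond character. The alkene is `CC=C1CCCCC1`, with its double bond outside the ring. Path 2 takes H5 from C5: `CC[C:11]1([N+:1](=[O:2])[O-:6])CCCC[CH2:5]1>>CC[C:11]1=[CH:5]CCCC1.[N:1](=[O:2])[OH:6]`. Here C11-N1 breaks, H5-C5 breaks and H5-O6 forms, and C5-C11 gains double-bond character. The alkene is `CC[C:11]1=[CH:5]CCCC1`, with its double bond inside the ring. Both paths also give `[O:2]=[N:1][OH:6]`. Notice what the labels tell you: H4 and H5 are different hydrogens, and C4 and C5 are different carbons, while C11, N1 and O6 play the same parts on both paths.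

Three questions stay open. How far has each bond come at each transition state? How high is each barrier? And where do the two transition states part?

We need one convention for the first question: bond orders are Wiberg bond orders in the IAO basis, at B3LYP-D3(BJ)/def2-SVP.

Take path 1 up to its saddle point, where the optimised structure has H4-O6 at 1.31 Å and H4-C4 at 1.32 Å and C11-N1 at 2.39 Å at the transition state of path 1. C11-N1 is further along than H4-O6 at the transition state of path 1, and at the transition state of path 1, H4-C4 is less advanced than C11-N1.

Now path 2, whose saddle point shows H5-O6 at 1.31 Å and H5-C5 at 1.32 Å and C11-N1 at 2.30 Å at the transition state of path 2. At the transition state of path 2, C11-N1 is further along than H5-O6, and at the transition state of path 2, H5-C5 is less advanced than C11-N1.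

Set the two structures side by side. In the calculation, the transition state is late in both paths. Beyond that, the two paths are about the same in the mean share of their change in bond order that the three forming and breaking bonds have made and the synchronicity, all at the transition state.

Now the heights of the barriers. The level is ωB97M-V/def2-TZVP//B3LYP-D3(BJ)/def2-SVP in the gas phase, the energies are given in electronic energy and a barrier is counted from the reactant at its lowest located minimum, unless something else is named. Both paths leave from the same reactant. In the calculation, from path 2 to path 1 the barrier in electronic energy above the reactant at its lowest located minimum at ωB97M-V/def2-TZVP//B3LYP-D3(BJ)/def2-SVP in the gas phase goes down by 1.8 kcal/mol, from 47.1 kcal/mol to 45.3 kcal/mol. On these barriers, path 1 is favoured over path 2, of the paths computed.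

A second pair of barriers comes from the geometry calculation: the barrier in electronic energy above the reactant at its lowest located minimum at B3LYP-D3(BJ)/def2-SVP in the gas phase on path 1, 41.7 kcal/mol, is lower than that on path 2, 44.6 kcal/mol.

What about the product sides? For these, the calculation has it that the reaction energy in electronic energy between the separate, relaxed molecules of the two sides at ωB97M-V/def2-TZVP//B3LYP-D3(BJ)/def2-SVP in the gas phase on path 2, 22.7 kcal/mol, and that on path 1, 23.3 kcal/mol, are about the same.

Where do the two saddle points part? Return to the bond from C11 to N1: in the optimised structures, C11-N1 at the transition state of path 2, 2.30 Å, is shorter than that bond at the transition state of path 1, 2.39 Å.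

Does the barrier go along with the C11-N1 distance at the transition state?

In this pair the lower barrier in electronic energy above the reactant at its lowest located minimum at ωB97M-V/def2-TZVP//B3LYP-D3(BJ)/def2-SVP in the gas phase goes with the longer C11-N1 distance at the transition state.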